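`CC(=O)OC[C:5]#[C:6][CH2:2][O:7][CH:4]=[CH2:8]`

C8-C5 is the bond to form and O7-C2 the bond to break in `CC(=O)OC[C:5]#[C:6][CH2:2][O:7][CH:4]=[CH2:8]>>CC(=O)OC[C:5]([CH2:8][CH:4]=[O:7])=[C:6]=[CH2:2]`. The step drawn here, read from left to right, is a propargyl Claisen-type [3,3]-sigmatropic rearrangement to an allene.

What is the molecule on the left? It is an ether at O7. One side of this oxygen carries a vinyl group, made up of C4, which bears one hydrogen, and the methylene end C8. The other side carries the methylene carbon C2, which is bonded to the alkyne carbon C6. The triple bond joins C6 to C5, and C5 bears an acetoxymethyl group, so the molecule is also an acetate ester.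

What is the molecule on the right? It is an allene and an aldehyde at once. The allene runs from the methylene end C2 through C6 to C5. C5 now holds two carbon substituents: the acetoxymethyl group and C8. C8 is a methylene carbon that links C5 to the aldehyde carbon C4, and O7 is the aldehyde oxygen.

Which drawn bonds change their order? C4-O7 rises to a double bond, and C8-C4 drops to a single bond. C2-C6 rises to a double bond, and C6-C5 drops from a triple to a double bond.

One set of geometries, optimised at B3LYP-D3(BJ)/def2-SVP, serves both levels; a reaction energy is the difference between the reactant and the product, each at its lowest located minimum; electronic energies in the gas phase are used throughout. This step's reaction energy is -20.1 kcal/mol at M06-2X/def2-TZVP and -23.2 kcal/mol at ωB97M-V/def2-TZVP; that is a shift of -3.1 kcal/mol. Among the 197 steps counted for this class, the same change of level shifts the reaction energy by -3.1 kcal/mol in the median, by -3.8 kcal/mol to -2.7 kcal/mol in eight of ten; among those counted, this step lies inside that span. For a further step in this class, take 3.1 kcal/mol off its reaction energy at M06-2X/def2-TZVP to estimate the one at ωB97M-V/def2-TZVP, allowing 0.7 kcal/mol, as far as that span reaches from the median; that margin is on the change of level alone. Worked on this step, -20.1 kcal/mol less 3.1 kcal/mol makes -23.2 kcal/mol: the value at ωB97M-V/def2-TZVP, to the tenth.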